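`C[S@@:2]([CH2:6][CH3:8])=[N:3]S(=O)(=O)c1cccc(F)c1`

Structures first. S2 carries three groups: a methyl group, an ethyl chain bound through C6, and N3, drawn with a double bond to sulfur. N3 bears a sulfonyl group, and that sulfonyl group ends in a fluorophenyl ring. C6 is the methylene next to S2. C8 is the carbon next to C6, the end of the chain, and H8 is one of its hydrogens. S2 is drawn with a defined configuration.

Now I write the step down: `C[S@@:2]([CH2:6][CH3:8])=[N:3]S(=O)(=O)c1cccc(F)c1>>[CH2:8]=[CH2:6].C[S:2][NH:3]S(=O)(=O)c1cccc(F)c1`. As drawn, from left to right, this step is a syn elimination of a sulfilimine over five centres, the nitrogen taking the beta hydrogen, giving an alkene and a sulfenamide.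

I read the changes off the drawing, one at a time. H8-N3 forms. H8-C8 breaks. C6-S2 breaks. C8-C6 rises to a double bond. S2-N3 drops to a single bond. On the right I have the alkene, made of C6 and C8, and the sulfenamide, where S2 keeps the methyl group and N3 keeps the sulfonyl group and holds the former H8. That makes one bond to form and two to break. The five atoms I must watch are C8, H8, N3, S2 and C6. What I want to know is where the top of the climb lies, how high it is, and how the bonds move against each other. I take these one by one.

I fix my conventions now. What follows is electronic energy at B3LYP-D3(BJ)/def2-SVP in the gas phase wherever nothing else is named, with each barrier counted from the minimum at the reactant end of the path. The bond orders are of Wiberg's kind, in the IAO basis.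

I look at H8, with its distances to C8 and N3, and at C6 with its distance to S2. 50% into the stretch of the path in which the bonds change, the electronic energy at B3LYP-D3(BJ)/def2-SVP in the gas phase stands at 20.9 kcal/mol above the minimum at the reactant end of the path; H8-N3 is 1.60 Å long (bond order 0.20), H8-C8 is 1.17 Å long (0.70), C6-S2 is 2.34 Å long (0.58).

Where does the transition state lie? The transition state comes at 58% of the stretch of the path in which the bonds change. How much bond change does that point carry? The three forming and breaking bonds have made 45% of their change in bond order at the transition state, on average: by that measure (under 40% early, over 60% late) it is central; where it lies on the way, in per cent of the stretch, is another measure.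

How high is the transition state? The calculation finds a barrier of 22.1 kcal/mol in electronic energy above the minimum at the reactant end of the path at B3LYP-D3(BJ)/def2-SVP in the gas phase. Right beside that number I put a barrier of 34.2 kcal/mol in electronic energy above the minimum at the reactant end of the path at ωB97M-V/def2-TZVP//B3LYP-D3(BJ)/def2-SVP in the gas phase.

Along the path the bonds change in one stage. I turn to the two bonds at H8 now. Do H8-C8 and H8-N3 change together or one after the other? Along the path H8-C8 and H8-N3 change together. And where does C6-S2 stand on the way? C6-S2 is half changed at 57% of the stretch of the path in which the bonds change.

I go on along the path, to the former H8 on N3 and to C6 at its distance from S2. 96% into the stretch of the path in which the bonds change, the electronic energy at B3LYP-D3(BJ)/def2-SVP in the gas phase stands at 1.8 kcal/mol above the minimum at the reactant end of the path; H8-N3 is 1.03 Å long (bond order 0.82), H8-C8 is 1.92 Å long (0.06), C6-S2 is 2.71 Å long (0.09). The point at 96% of that stretch is not the path's end: its energy stands 7.6 kcal/mol above the minimum at the product end of the path. The step as a whole has a reaction energy of -5.8 kcal/mol in electronic energy between the minima at the two ends of the path at B3LYP-D3(BJ)/def2-SVP in the gas phase. A basis as small as def2-SVP describes oxidised sulfur poorly. With the geometries unchanged, a better level, ωB97M-V/def2-TZVP, gives this step a reaction energy of +1.6 kcal/mol.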